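`C[CH2:9][CH2:5][NH:3][NH:2]C(=O)O>>[O-]/C(O)=[N:2]/[NH+:3]=[CH2:5].C[CH3:9]` Among the atoms of the propyl chain and the hydrazine unit, whose charge becomes more negative by the greatest amount on the way to the transition state?

As drawn, the reactant `C[CH2:9][CH2:5][NH:3][NH:2]C(=O)O` is a hydrazine that bears a propyl group on one nitrogen and a carboxylic acid group on the other. The products are `[O-]/C(O)=[N:2]/[NH+:3]=[CH2:5]` and ethane, `C[CH3:9]`. C9-H2 forms, while C5-C9 and N2-H2 break. In the calculation the product end of the path is one complex in which the product molecules lie side by side.

In e, and in the order reactant end of the path, transition state, product end, the named atoms bear these IAO charges, at B3LYP-D3(BJ)/def2-SVP: N3 -0.29, -0.11, 0.03; C5 -0.13, -0.13, -0.23; C9 -0.24, -0.41, -0.37; H2 0.25, 0.19, 0.13; N2 -0.26, -0.31, -0.36. C9 is the middle carbon of the propyl chain, joined to the terminal methyl group and to C5, and on the way to the transition state C9 has become more negative by 0.17 e: the largest such shift among the named atoms. N3 is the nitrogen that bears the propyl chain; it stands between C5 and N2, and the largest shift toward positive charge among the named atoms on the way to the transition state is N3's: 0.18 e. Of the whole shift in charge on the named atoms about half lies before the transition state.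

The Wiberg bond orders (IAO basis, at B3LYP-D3(BJ)/def2-SVP) of the bonds that change, again at the reactant end of the path, the transition state and the product end: C9-H2 0.00, 0.46, 0.96; C5-C9 1.00, 0.38, 0.00; N2-H2 0.88, 0.45, 0.01; C5-N3 1.00, 1.41, 1.58. As drawn, the bond from N2 to the carboxyl carbon also rises to a double bond, and the carbonyl C=O drops to a single bond. The transition state has a single imaginary frequency of 1532i cm-1; of the stretching of the three forming and breaking bonds in that mode C9-H2 makes up the largest share, 53%. C9 is the atom at which the breaking bond to the chain and the forming bond to hydrogen both end. The Wiberg orders of an atom's own changing bonds, summed at the reactant end of the path, then at the transition state, then at the product end: C9 (C9-H2 and C5-C9): 1.00, 0.84, 0.96, with its lowest value at the transition state. For the release of ethane from the propyl chain the calculation gives a 77.5 kcal/mol barrier in electronic energy above the minimum at the reactant end of the path at ωB97M-V/def2-TZVP//B3LYP-D3(BJ)/def2-SVP in the gas phase.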